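Bonds to change in `C=[C:6]1C[C-:1](C)[C:5](=[CH2:8])[N@@H+:4]1C>>C=[C:6]1C[C:1]1(C)[C:5](=[CH2:8])[NH:4]C`: C1-C6 forms and N4-C6 breaks. A carbon-carbon bond forms and a carbon-nitrogen bond breaks: this step and the other members of its class, steps that start from one molecule, taken from a public data set and computed anew, share this pattern of bonds. Membership goes by the changing bonds and by which of them share an atom, not by what else the molecule bears; the largest member has 10 non-hydrogen atoms.

The reactant is a single five-membered ring built from the nitrogen N4 and four carbons: C6, a ring methylene, C1 and C5. It carries formal charges on two ring atoms. C1 holds the negative one and bears a methyl group; it is joined to the ring methylene and to C5. N4 holds the positive one and bears a hydrogen and a methyl group; it is joined to C5 and C6. C5 and C6 each carry an exocyclic methylene, C8 being the one on C5. The ring methylene links C6 to C1, which puts those two atoms two bonds apart across it.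

N4-C6 breaks and the five-membered ring opens. C1-C6 forms, and the new ring in the product is a three-membered one made of C1, C6 and the ring methylene. C6 now bears C1 in place of N4. C1 is neutral and bears its methyl group and C5 as a side chain. N4 is a neutral amine nitrogen outside any ring, holding its hydrogen and methyl group and bonded to C5.

In this class one molecule passes through the saddle point; level, geometries and harmonic frequencies: B3LYP-D3(BJ)/def2-SVP, gas phase; both barriers count from the minimum at the reactant end of the path. At absolute zero the vibrations still hold energy, the zero-point energy; its change up to the saddle point corrects the electronic barrier. This step's barrier is 28.3 kcal/mol in electronic energy and 26.9 kcal/mol with zero-point energy: a correction of -1.4 kcal/mol. Counted over 135 of the class's steps, the correction has a median of -1.7 kcal/mol; the middle four fifths reach from -2.8 kcal/mol to -1.0 kcal/mol; the step told here lies inside that range. With only the electronic barrier of a further step in hand: take off 1.7 kcal/mol, keep 1.1 kcal/mol as margin; at least four of five counted steps lay inside. Applied here the rule yields 26.6 kcal/mol, the calculation 26.9 kcal/mol; that leaves 0.3 kcal/mol, which is inside the margin.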